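`FC(F)(F)[C:8]([CH:9]=[CH2:6])=[CH2:1].C1CC1[CH:3]=[O:4]>>FC(F)(F)[C:8]1=[CH:9][CH2:6][C@@H:3](C2CC2)[O:4][CH2:1]1`

`C[C:8]([CH:9]=[CH2:6])=[CH2:1].C1CC1[CH:3]=[O:4]>>C[C:8]1=[CH:9][CH2:6][C@@H:3](C2CC2)[O:4][CH2:1]1`

Taken from left to right as drawn, the one reaction is a hetero-Diels-Alder reaction of a diene with a heterodienophile and so is the other.

The single change between the two structures lies at C8: the trifluoromethyl member carries a trifluoromethyl group there, the methyl member a methyl group. On the left-hand side of each reaction stand two separate molecules. One is the diene, the chain of C1, C8, C9 and C6, with C8 double-bonded to C1, C9 double-bonded to C6, and the varied group on C8. The other, common to both members, is an aldehyde in which C3 is double-bonded to O4 and bears a cyclopropyl group. On the right-hand side stands one molecule, a six-membered ring of C1, C8, C9, C6, C3 and O4, with the cyclopropyl group on C3, a stereocentre as drawn. In both members the right-hand side has two new single bonds, C6-C3 and C1-O4, which the left-hand side lacks. C9-C8 rises to a double bond. C8-C1, C6-C9 and C3-O4 each drop to a single bond, and the three double bonds of the left-hand side are gone. On both sides the varied group sits directly on C8, an atom whose bonds change. C8 is next to C1, an atom of the new bond C1-O4, and C9 stands between C8 and C6.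

The reaction energies compared are electronic ones, from the single level B3LYP-D3(BJ)/def2-SVP; the structures of reactants and products were optimised once, in the gas phase, and both media use them; which member has the lower, that is the more negative, reaction energy is said only for differences above 1.0 kcal/mol; one definition serves both members: right-hand side less left-hand side, taken between the separate, relaxed molecules of the two sides.

In the gas phase, -25.9 kcal/mol is computed as the reaction energy of the trifluoromethyl member, -23.6 kcal/mol as that of the methyl member; the two differ by 2.3 kcal/mol, with the trifluoromethyl member the lower.

In a conductor-like polarizable continuum model of acetonitrile the reaction energy of the trifluoromethyl member is -23.8 kcal/mol and that of the methyl member -21.5 kcal/mol, so that the trifluoromethyl member lies 2.3 kcal/mol lower.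

The difference, the methyl member's reaction energy less the trifluoromethyl member's, is itself a reaction energy: that of a formal exchange, the methyl member's reaction run forwards and the trifluoromethyl member's run backwards.

Between the gas phase and the conductor-like model of acetonitrile the shifts in reaction energy are +2.1 kcal/mol for the trifluoromethyl member, +2.1 kcal/mol for the methyl member: the difference stays at +2.3 kcal/mol, the same to the tenth.

For this class the count runs over 479 pairs, which draw on 470 reactions: by size, reaction energies shift by 2.1 kcal/mol in the median and differences change by 0.6 kcal/mol; eight in ten differences change by no more than 1.3 kcal/mol; for the 337 pairs that can be ranked in the gas phase, the ranking in the conductor-like model of acetonitrile is the same in 318, reversed in 1 and too close to call in 18; that count includes this pair.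

In the case of one more pair from this class, carry the difference in the gas phase over unchanged; eight times out of ten the difference in the conductor-like model of acetonitrile lies within 1.3 kcal/mol of that; the lower member stays the lower in 318 of 337 pairs that can be ranked; for a single reaction energy the median shift is 2.1 kcal/mol, two times the difference's 0.6 kcal/mol or more; whether the continuum model is right in itself, these counts do not say.

The rule holds exactly here: the difference is the same to the tenth at both settings; in the gas phase as in the conductor-like model of acetonitrile, the lower reaction energy belongs to the trifluoromethyl member.

How often such an estimate holds was counted on some computed cases of the class; for further cases it may hold less often.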